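`C/[CH:3]=[CH:1]/[CH:5]=[CH:2]/C=O.C[N:6]=[O:7]`

Six atoms make up the ring in which the bonds change: C2, C5, C1 and C3 from the carbon chain of one molecule, N6 and O7 from the nitroso group of the other. The four carbons belong to the conjugated aldehyde `C/[CH:3]=[CH:1]/[CH:5]=[CH:2]/C=O`, in which C3=C1 and C5=C2 are the two drawn carbon-carbon double bonds, joined through the single bond C1-C5. The chain is capped at both ends by a substituent. C3 carries a methyl group and C2 carries the formyl group, while C1 and C5 each carry one hydrogen. The partner is nitrosomethane, `C[N:6]=[O:7]`, a three-heavy-atom molecule with a methyl group on N6 and a terminal O7 joined to N6 by a double bond.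

The reaction joins the two ends of the carbon chain to the two atoms of the nitroso group: C2-N6 forms and C3-O7 forms. Within the ring, C5-C1 rises to a double bond, while C2-C5, C1-C3 and N6-O7 each drop to a single bond. The formyl-bearing carbon thus goes to nitrogen, and the methyl-bearing carbon goes to oxygen. The transition state considered here is exo, with the formyl group s-trans to the C5=C2 double bond beside it.

The product, `C[C@@H:3]1[CH:1]=[CH:5][C@H:2](C=O)[N:6](C)[O:7]1`, is a six-membered ring with nitrogen and oxygen as neighbours, and its one carbon-carbon double bond lies between C1 and C5. The formyl group stays on C2, now a ring carbon bonded to N6. The methyl group from the nitroso partner stays on N6, and the chain's methyl group stays on C3, now a ring carbon bonded to O7. C2 and C3 are drawn as stereocentres in the product.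

For this reaction's class there is a card, counted over 54 reactions that we computed ourselves; as drawn, each is a hetero-Diels-Alder reaction of a diene with a heterodienophile, and each has a path that joins its two ends; all of them are computed here along the path that takes the exo approach, form pairings other than those of a cyclopentadiene, a furan, butadiene or a 1-substituted open-chain diene with an aliphatic aldehyde, and have 7 to 10 non-hydrogen atoms in all. At ωB97M-V/def2-TZVP//B3LYP-D3(BJ)/def2-SVP in the gas phase, all energies are electronic; a barrier counts from the separated molecules. From 19.9 kcal/mol to 29.4 kcal/mol run the middle eight tenths of the card's barriers; the median of all is 22.3 kcal/mol. As an estimate for a member left out, the median of the others has a mean absolute error of 2.8 kcal/mol; for 52% of the members it lies within two kcal/mol. For this reaction the estimate, the median of the other members, is 22.3 kcal/mol. Calculated, the barrier is 20.0 kcal/mol. Against the card's middle eight tenths this barrier lies at the span's lower edge. The estimate is 2.3 kcal/mol too high; this miss is about as large as the card's mean error, 2.8 kcal/mol. At the saddle point, C2-N6 measures 1.74 Å to 2.08 Å in eight of ten of the card's reactions, 1.95 Å by the card's estimate and 2.02 Å in the calculation; C3-O7 measures 2.00 Å to 2.30 Å in eight of ten of the card's reactions, 2.19 Å by the card's estimate and 1.97 Å in the calculation. Judged by how far the bond changes have come, the transition state is central.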